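Both reactions are written on an N-methylpyrrole ring. In the amino member, `N[c:8]1[cH:3][cH:4][cH:1][n:6]1[CH3:7]>>N[C:8]1=[N:6][C@@H:1]([CH3:7])[CH:4]=[CH:3]1`, the methyl carbon C7 sits on the ring nitrogen N6 of the reactant `[CH3:7][n:6]1[cH:1][cH:4][cH:3][c:8]1N` and on the neighbouring ring carbon C1 of the product `[CH3:7][C@H:1]1[CH:4]=[CH:3][C:8](N)=[N:6]1`. The bond C7-C1 forms and the bond C7-N6 breaks. As drawn, the product has double bonds between N6 and C8 and between C4 and C3, and C1 has become a stereocentre bearing four substituents. The hydrogen member, `[cH:3]1[cH:4][cH:1][n:6]([CH3:7])[cH:8]1>>[CH:3]1=[CH:4][C@H:1]([CH3:7])[N:6]=[CH:8]1`, has the same set of changing bonds. The one group that varies stands on C8. C8 is the other ring neighbour of N6: it is bonded to the atom that gives up the methyl group, and it is separated from C1 by N6. It carries an amino group in one member and a hydrogen in the other.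

From the structures alone, the forecaster reasoned that a further donor would add little to a reactant ring that is rich in electrons without it. It reasoned that the ring fragment would become short of electrons at the saddle point, chiefly at N6 and at the carbon attached to it. The forecaster argued that the lone pair of the amino group could feed that deficiency through an amidine-like conjugation, which the hydrogen member would lack. In the forecaster's view the product would have this conjugation complete, and the transition state would share part of the gain. The forecaster therefore expected the amino member to have the lower barrier. It expected the gap to be limited, since the donor was thought to act through conjugation and not directly at C1.

A convention for the energies comes before any value: unless something else is named, an energy here is an electronic energy at ωB97X-D3/def2-TZVP in the gas phase, and a barrier is counted from the reactant as the data set optimised it. The energies at ωB97X-D3/def2-TZVP are those of the data set of Grambow, Pattanaik and Green; the set checked for each saddle point that the motion of the imaginary mode fits the bonds that change and reports no path followed down from any of them; bond orders, charges and any energy named at B3LYP-D3(BJ)/def2-SVP are ours, on the data set's geometries. On which member lies below the other: the blind forecast that the amino member would have the lower barrier holds: the barrier in electronic energy at ωB97X-D3/def2-TZVP in the gas phase (above the reactant as the data set optimised it) for the hydrogen member, 64.6 kcal/mol, is higher than that for the amino member, 63.1 kcal/mol. As to the size of the difference, the blind forecast of 3.0 kcal/mol for the gap by which the amino member would lie below the other, both barriers taken in electronic energy at ωB97X-D3/def2-TZVP in the gas phase (above the reactant as the data set optimised it), came out 1.5 kcal/mol too large, which counts as a hit. Stated from one member to the other, the barrier in electronic energy at ωB97X-D3/def2-TZVP in the gas phase (above the reactant as the data set optimised it) of the amino member lies 1.5 kcal/mol below that of the hydrogen member.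

The two saddle points can now be set side by side. For the quantities used here, charges are IAO charges and bond orders are Wiberg bond orders in the IAO basis, at B3LYP-D3(BJ)/def2-SVP on the data set's geometries. On its position between the two sides, the calculation finds that the transition state is central in both members. For the two bonds of the migrating methyl group and for the atoms C7 and C1, the two members are about the same in the share of its change in bond order that C7-C1 has made, the share of its change in bond order that C7-N6 has made, the charge on C7 and the charge on C1, all at the transition state. The atom next to the varied position is N6, and there the charge on N6 at the transition state of the amino member, -0.29 e, is more negative than that at the transition state of the hydrogen member, -0.24 e. Where the step comes out in energy also separates the members: the reaction energy in electronic energy at ωB97X-D3/def2-TZVP in the gas phase (between the two sides as the data set optimised them) for the hydrogen member, 10.8 kcal/mol, is higher than that for the amino member, -0.3 kcal/mol.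

Which of these quantities goes with the barrier in this pair? In this pair the lower barrier in electronic energy at ωB97X-D3/def2-TZVP in the gas phase goes with the more negative charge on N6 at the transition state.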